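Let us start with what the forecaster has in front of it, and what is hidden from it. It sees the two drawn structures, `C=C(O)NC(N)=O` going to `[H]/N=C(\O)CC(N)=O`, it is told which bonds change, and it knows the method and the medium. It sees no energy, no geometry and no bond order from the calculation.

We draw it with labels: `N[C:8](=O)[NH:9][C:5](O)=[CH2:1]>>[H]/[N:9]=[C:5](\O)[CH2:1][C:8](N)=O`. N9 carries one hydrogen and is bonded both to C8 and to C5. C8 is a carbonyl carbon that also bears an amino group. C5 bears a hydroxyl group and is drawn with a double bond to the terminal methylene carbon C1. In the product C8 stands on C1. The bond C8-C1 forms and the bond N9-C8 breaks. N9-C5 rises to a double bond, and C5-C1 drops to a single bond. The reacting atoms N9, C5, C1 and C8 form a ring of four atoms at the transition state.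

Now the forecast. The forecaster pictured the step as a shift of the carbamoyl group from nitrogen to carbon through that four-membered arrangement. It reasoned that such an arrangement would be awkward for the orbitals and costly to reach. The forecaster argued that the amino group on C8 should dampen the electrophilic character of that carbon, and it thought that the nitrogen should be a poor leaving group. In the forecaster's view both points would push the barrier up. Against that, the forecaster reasoned that C1 should be a good donor, fed by the hydroxyl oxygen and by the nitrogen lone pair. It thought that a polar, push-pull saddle point could give some of the cost back. For the geometry, the forecaster expected both the forming and the breaking bond to be long and close to one another in length. It judged that making and breaking would be comparably advanced and that the two ends of the path should be of like energy. From this the forecaster concluded that the saddle point would sit in the middle of the path.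

We turn to the calculation, and we begin with the geometry of the four-membered ring. For the new carbon-carbon bond, the optimised saddle point has a C8-C1 distance of 1.98 Å at the transition state, against a C8-C1 distance of 1.54 Å at the product end of the path. The blind forecast of 2.05 Å for C8-C1 at the transition state is 0.07 Å longer than the calculated value and counts as a hit. Next we look at the bond from nitrogen to the carbonyl carbon. It starts with an N9-C8 distance of 1.40 Å at the reactant end of the path, and the saddle point shows an N9-C8 distance of 1.66 Å at the transition state. On this second distance, the forecast of 1.88 Å for N9-C8 is 0.22 Å longer than the calculated value. The forming and the breaking bond thus differ more in length than the forecaster expected.

How far have the bonds come in electronic terms? A word on definitions before we write anything on the board: bond orders are Wiberg bond orders in the IAO basis and charges are IAO charges. At the saddle point we find C8-C1 with a bond order of 0.51 at the transition state and N9-C8 with a bond order of 0.63. The two bonds that only change their order appear as N9-C5 with a bond order of 1.53 and C5-C1 with a bond order of 1.14. Expressed as progress, C8-C1 has made 53% of its change in bond order, and N9-C8 has made 41% of its change in bond order. In the mean, on average the two forming and breaking bonds stand at 47% of their change in bond order. The same analysis yields a synchronicity of 0.87 at the transition state, and the path has a single stage. As to where on the path the saddle point lies, the blind forecast that the transition state would be central holds: the saddle point is central.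

That leaves the energies, and here we need a convention: energies are given in electronic energy at B3LYP-D3(BJ)/def2-SVP in the gas phase, unless something else is named, and a barrier is counted from the minimum at the reactant end of the path. Across the whole step we have a -5.9 kcal/mol reaction energy in electronic energy between the minima at the two ends of the path at B3LYP-D3(BJ)/def2-SVP in the gas phase. At this level the step runs further downhill than the forecaster's guess of like energies at the two ends. The climb to the four-membered saddle point comes out as a barrier of 58.1 kcal/mol in electronic energy above the minimum at the reactant end of the path at B3LYP-D3(BJ)/def2-SVP in the gas phase. Set beside this number, the blind forecast of 39.0 kcal/mol for the barrier in electronic energy above the minimum at the reactant end of the path at B3LYP-D3(BJ)/def2-SVP in the gas phase lies 19.1 kcal/mol under the calculated value.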